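The question is which bonds change in the step below and what the calculation gives for it. In the reaction as drawn, `C[N+:7](=[CH2:1])[C-:3](C#N)[CH:5]=[C:10](C)[CH3:6]>>C[N:7]([CH3:1])/[C:3](C#N)=[CH:5]\[C:10](C)=[CH2:6]`, H6 sits on C6, a methyl group on C10, and the receiving carbon C1 is a methylene end double-bonded to N7. The step drawn here, read from left to right, is a [1,6] shift of hydrogen from a methyl group, cis to the dipole on the far carbon of the vinyl group, to the methylene end of a vinyl azomethine ylide, giving an N-methyl-1-aminodiene. The reactant is an azomethine ylide: N7, which also bears a methyl group, has the formal positive charge, and C3, which also bears a cyano group, has the formal negative charge. C3 is bonded to C5, which carries one hydrogen and is double-bonded to C10, and C10 holds a second methyl group beside C6. The product carries no formal charges and is a diene with a dimethylamino group and a cyano group on its end carbon C3, while its inner carbon C10 bears a methyl group. On the product side H6-C1 is new and H6-C6 is gone, as H6 passes from C6 to C1. N7-C1 drops to a single bond, and C10-C5 drops to a single bond. C5-C3 rises to a double bond, and C6-C10 rises to a double bond. One set of geometries, optimised at B3LYP-D3(BJ)/def2-SVP, serves both levels; the energies are electronic, in the gas phase; each reaction energy is taken between the reactant and the product, each at its lowest located minimum. The reaction energy of this step is -11.5 kcal/mol at B3LYP-D3(BJ)/def2-SVP, -15.7 kcal/mol at ωB97M-V/def2-TZVP, a shift of -4.2 kcal/mol. Over 127 counted steps of this class, the same change of level shifts the reaction energy by -4.5 kcal/mol in the median, by -5.7 kcal/mol to -3.3 kcal/mol in eight of ten; this step, one of those counted, lies inside that span. On a further step of the class, take 4.5 kcal/mol off the value at B3LYP-D3(BJ)/def2-SVP, and the result estimates that step's reaction energy at ωB97M-V/def2-TZVP; 1.2 kcal/mol is the margin, that span's farthest reach from its median; such a margin covers the move from one level to the other and says nothing of the error left at the second. On this step: -11.5 kcal/mol less 4.5 kcal/mol gives -16.0 kcal/mol; the value computed at ωB97M-V/def2-TZVP is -15.7 kcal/mol, 0.3 kcal/mol away, inside the margin; taken over unchanged, the value at B3LYP-D3(BJ)/def2-SVP would lie 4.2 kcal/mol from the one at ωB97M-V/def2-TZVP.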